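The reactant `COC(=O)c1ccc([C@H:9]2[CH:4]=[CH:6][CH2:8][C:1](=O)[O:7]2)cc1` holds a six-membered ring with one oxygen atom in it. C9 bears a benzene ring, and the methyl ester group stands on that benzene ring at the position opposite C9. C9 also carries one hydrogen and is bonded to the ring oxygen O7 and to C4. A double bond joins C4 and C6. C1 is the carbonyl carbon, bonded to O7 and to the methylene carbon C8, and C8 is the neighbour of C6.

The step as drawn is `COC(=O)c1ccc([C@H:9]2[CH:4]=[CH:6][CH2:8][C:1](=O)[O:7]2)cc1>>COC(=O)c1ccc(/[CH:9]=[CH:4]\[CH:6]=[CH2:8])cc1.O=[C:1]=[O:7]`.

As drawn, from left to right, this step is a retro-hetero-Diels-Alder loss of carbon dioxide from a 3,6-dihydro-2-pyranone to a diene.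

Which bonds change? C8-C1 breaks and C9-O7 breaks. C8-C6 rises to a double bond, and so does C4-C9. C6-C4 drops to a single bond. O7-C1 rises to a double bond in the departing carbon dioxide.

How high is the barrier to all this, and what energy separates the two sides? The saddle point and the minima on both sides were optimised at B3LYP-D3(BJ)/def2-SVP in the gas phase. Every other level here is a single point on those geometries.

Unless something else is named, an energy here is an electronic energy at B3LYP-D3(BJ)/def2-SVP in the gas phase, and a barrier is counted from the reactant at its lowest located minimum.

For this step the calculation finds a 37.5 kcal/mol barrier in electronic energy above the reactant at its lowest located minimum at B3LYP-D3(BJ)/def2-SVP in the gas phase. Across the whole step there is a reaction energy of -1.3 kcal/mol in electronic energy between the separate, relaxed molecules of the two sides at B3LYP-D3(BJ)/def2-SVP in the gas phase.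

How far do these numbers differ from level to level? Begin with the level that shares its functional with the geometry's own level and changes the basis set.

Here the step has a 36.2 kcal/mol barrier in electronic energy above the reactant at its lowest located minimum at B3LYP-D3(BJ)/6-31G(d)//B3LYP-D3(BJ)/def2-SVP in the gas phase. Going from B3LYP-D3(BJ)/def2-SVP to B3LYP-D3(BJ)/6-31G(d)//B3LYP-D3(BJ)/def2-SVP, in electronic energy in the gas phase, lowers the barrier, counted from the reactant at its lowest located minimum, by 1.4 kcal/mol. The two sides come to a reaction energy of -0.7 kcal/mol in electronic energy between the separate, relaxed molecules of the two sides at B3LYP-D3(BJ)/6-31G(d)//B3LYP-D3(BJ)/def2-SVP in the gas phase.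

What happens with a second functional, taken in two basis sets?

The first of these yields a 45.0 kcal/mol barrier in electronic energy above the reactant at its lowest located minimum at M06-2X/6-311+G(d,p)//B3LYP-D3(BJ)/def2-SVP in the gas phase. Going from B3LYP-D3(BJ)/def2-SVP to M06-2X/6-311+G(d,p)//B3LYP-D3(BJ)/def2-SVP, in electronic energy in the gas phase, raises the barrier, counted from the reactant at its lowest located minimum, by 7.5 kcal/mol. For the two sides there is a reaction energy of 0.0 kcal/mol in electronic energy between the separate, relaxed molecules of the two sides at M06-2X/6-311+G(d,p)//B3LYP-D3(BJ)/def2-SVP in the gas phase.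

The second yields a 46.1 kcal/mol barrier in electronic energy above the reactant at its lowest located minimum at M06-2X/def2-TZVP//B3LYP-D3(BJ)/def2-SVP in the gas phase. Going from B3LYP-D3(BJ)/def2-SVP to M06-2X/def2-TZVP//B3LYP-D3(BJ)/def2-SVP, in electronic energy in the gas phase, raises the barrier, counted from the reactant at its lowest located minimum, by 8.6 kcal/mol. Across the step comes a reaction energy of -0.8 kcal/mol in electronic energy between the separate, relaxed molecules of the two sides at M06-2X/def2-TZVP//B3LYP-D3(BJ)/def2-SVP in the gas phase.

And a third functional, again in two basis sets?

With the first, the step has a 46.5 kcal/mol barrier in electronic energy above the reactant at its lowest located minimum at ωB97X-D/def2-SVP//B3LYP-D3(BJ)/def2-SVP in the gas phase. Going from B3LYP-D3(BJ)/def2-SVP to ωB97X-D/def2-SVP//B3LYP-D3(BJ)/def2-SVP, in electronic energy in the gas phase, raises the barrier, counted from the reactant at its lowest located minimum, by 9.0 kcal/mol. The two sides come to a reaction energy of 3.8 kcal/mol in electronic energy between the separate, relaxed molecules of the two sides at ωB97X-D/def2-SVP//B3LYP-D3(BJ)/def2-SVP in the gas phase.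

With the second, the step has a 43.5 kcal/mol barrier in electronic energy above the reactant at its lowest located minimum at ωB97X-D/def2-TZVP//B3LYP-D3(BJ)/def2-SVP in the gas phase. Going from B3LYP-D3(BJ)/def2-SVP to ωB97X-D/def2-TZVP//B3LYP-D3(BJ)/def2-SVP, in electronic energy in the gas phase, raises the barrier, counted from the reactant at its lowest located minimum, by 6.0 kcal/mol. For the two sides there is a reaction energy of -2.7 kcal/mol in electronic energy between the separate, relaxed molecules of the two sides at ωB97X-D/def2-TZVP//B3LYP-D3(BJ)/def2-SVP in the gas phase.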